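Start with what the drawing itself can vouch for. In `CC(=O)/[CH:3]=[N+:4](\C)[CH2-:5]` the atom C3 carries an acetyl group and one hydrogen and is double-bonded to N4. N4 carries a methyl group and the formal positive charge, and C5 is a bare methylene end with the formal negative charge. In `N#C/[CH:7]=[CH:9]\C#N` the atoms C7 and C9 are joined by a double bond, each of them carries one cyano group, and the two cyano groups are drawn cis.

What has to change? The reaction as labelled is `CC(=O)/[CH:3]=[N+:4](\C)[CH2-:5].N#C/[CH:7]=[CH:9]\C#N>>CC(=O)[C@H:3]1[N:4](C)[CH2:5][C@H:9](C#N)[C@@H:7]1C#N`. C3-C7 forms, C5-C9 forms, and C3-N4 and C7-C9 each drop to a single bond. The product is a five-membered ring holding one nitrogen.

Is there a fork at all, if both paths make the same bonds? There is, and it lies in the name of the approach and in the product, with the bond list untouched. The exo path ends at `CC(=O)[C@@H:3]1[C@@H:7](C#N)[C@@H:9](C#N)[CH2:5][N:4]1C` and the endo path at `CC(=O)[C@H:3]1[C@@H:7](C#N)[C@@H:9](C#N)[CH2:5][N:4]1C`. Compare the two drawings atom by atom: they differ in the configuration at C3, the carbon with the acetyl group, and in nothing else. In both transition states the acetyl carbonyl group is s-cis to the reacting C3-N4 double bond.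

So what could tell the two apart before any calculation? The forecaster reasoned that the lone pairs and dipoles of the carbonyl oxygen and the adjacent nitrile would oppose each other on the endo path. It expected that the exo path would avoid this repulsion. The forecaster judged that the endo path would gain only a small stabilisation from the cyano groups. The forecaster expected that the exo path would have the lower barrier.

The level is ωB97M-V/def2-TZVP//B3LYP-D3(BJ)/def2-SVP in the gas phase and the energies are given in electronic energy, unless something else is named; a barrier is counted from the separated molecules. On the two barriers of the calculation, the blind forecast that the exo path would have the lower barrier does not hold: the barrier in electronic energy above the separated molecules at ωB97M-V/def2-TZVP//B3LYP-D3(BJ)/def2-SVP in the gas phase on the exo path, -7.1 kcal/mol, and that on the endo path, -6.4 kcal/mol, are about the same.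

What do the two saddle points look like, then? Before any talk of how far a bond has come, the yardstick has to be fixed: the bond orders are of Wiberg's kind, in the IAO basis, at B3LYP-D3(BJ)/def2-SVP. Take the exo path first. C3-C7 at the exo transition state, 2.46 Å, is longer than C5-C9, 2.33 Å. Now take the endo path, with these two bonds in view. C3-C7 at the endo transition state, 2.47 Å, is longer than C5-C9, 2.29 Å. Where do these saddle points stand on the way from the separated molecules to the ring? The transition state is early in both paths.

Can the two barriers be told apart? By the calculation, the barrier in electronic energy above the separated molecules at ωB97M-V/def2-TZVP//B3LYP-D3(BJ)/def2-SVP in the gas phase of the endo path and that of the exo path lie 0.7 kcal/mol apart, which counts as about the same. And can a winner be named? The exo path and the endo path lie too close to name a winner.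

A careful reader will still ask what differs between the two saddle points. Does either one stand apart in its overall progress? The two paths are about the same in the C3-C7 distance, the mean share of their change in bond order that the two forming bonds have made and the synchronicity, all at the transition state. One distance remains to be set side by side, the one to the methylene end. C5-C9 at the exo transition state, 2.33 Å, is longer than that bond at the endo transition state, 2.29 Å.

What about the other end of each path, the finished rings? In the calculation, the reaction energy in electronic energy between the separate, relaxed molecules of the two sides at ωB97M-V/def2-TZVP//B3LYP-D3(BJ)/def2-SVP in the gas phase on the exo path, -61.2 kcal/mol, is lower than that on the endo path, -59.2 kcal/mol.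

One last check remains: what does the second energy evaluation give for the two barriers? Here the calculation finds that the barrier in electronic energy above the separated molecules at B3LYP-D3(BJ)/def2-SVP in the gas phase on the exo path, -10.4 kcal/mol, and that on the endo path, -9.7 kcal/mol, are about the same.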